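The question is how high the barrier is for the step that takes `[H]/N=[C:1](\[O:7]C)[C:5](C)(C)[C:6]#N` to `CC(C)=C=N` and `COC#N`, and how far that number differs from one level of theory to another.

The bond O7-C6 has to form, and C5-C6 and C1-O7 have to break. C5-C1 rises to a double bond. In the drawn reactant, C1 carries the nitrogen with its hydrogen, the oxygen O7 with its methyl group, and C5. C5 carries two methyl groups and the cyano carbon C6. In the products, O7 with its methyl group is bonded to C6, which keeps its nitrogen, and C5, C1 and the other nitrogen make up a chain. So the methoxy group changes its carbon, from C1 to C6, and the cyano carbon parts from C5. At the saddle point the reacting atoms C1, C5, C6 and O7 form a ring of four atoms.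

The saddle point and the minima on both sides were optimised at B3LYP-D3(BJ)/def2-SVP, and each other level named here is a single point on those geometries. What barrier belongs to the level of the optimisation? What do M06-2X/def2-TZVP and ωB97M-V/def2-TZVP give on the same set of geometries? And how large is the shift at each of these two levels?

To fix the terms, energies are given in electronic energy at B3LYP-D3(BJ)/def2-SVP in the gas phase, unless something else is named, and a barrier is counted from the minimum at the reactant end of the path. The calculation gives the step a barrier in electronic energy above the minimum at the reactant end of the path at B3LYP-D3(BJ)/def2-SVP in the gas phase that comes to 79.1 kcal/mol. Turning to the single points, the first of them yields a barrier in electronic energy above the minimum at the reactant end of the path at M06-2X/def2-TZVP//B3LYP-D3(BJ)/def2-SVP in the gas phase that comes to 86.4 kcal/mol. Next comes a barrier in electronic energy above the minimum at the reactant end of the path at ωB97M-V/def2-TZVP//B3LYP-D3(BJ)/def2-SVP in the gas phase that comes to 84.6 kcal/mol.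

Now the step as a whole, from the reactant end of the path to the product end. The calculation assigns it a reaction energy in electronic energy between the minima at the two ends of the path at B3LYP-D3(BJ)/def2-SVP in the gas phase that comes to 43.5 kcal/mol. The first single point supplies a reaction energy in electronic energy between the minima at the two ends of the path at M06-2X/def2-TZVP//B3LYP-D3(BJ)/def2-SVP in the gas phase that comes to 44.2 kcal/mol. The second supplies a reaction energy in electronic energy between the minima at the two ends of the path at ωB97M-V/def2-TZVP//B3LYP-D3(BJ)/def2-SVP in the gas phase that comes to 46.4 kcal/mol.

There remain the shifts of the barrier against the level of the optimisation, in the same order. Set against B3LYP-D3(BJ)/def2-SVP, M06-2X/def2-TZVP//B3LYP-D3(BJ)/def2-SVP raises the barrier, counted from the minimum at the reactant end of the path, by 7.3 kcal/mol, both in electronic energy in the gas phase. For the remaining level, set against B3LYP-D3(BJ)/def2-SVP, ωB97M-V/def2-TZVP//B3LYP-D3(BJ)/def2-SVP raises the barrier, counted from the minimum at the reactant end of the path, by 5.5 kcal/mol, both in electronic energy in the gas phase.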